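Let us begin with what stands on the reacting atoms of `COC(=O)[c:8]1[cH:6][cH:3]oc(=O)[cH:4]1` and `CC(=O)[C:5]#[CH:9]`. In the ring, C3 carries a hydrogen and is joined to the ring oxygen. C4 carries a hydrogen too, and it sits between the lactone carbonyl carbon and C8. C8 bears the methyl ester group, and C6 links C8 to C3. On the alkyne, C5 bears the acetyl group, and C9 is the terminal carbon with its hydrogen. Now the whole step as drawn: `COC(=O)[c:8]1[cH:6][cH:3]oc(=O)[cH:4]1.CC(=O)[C:5]#[CH:9]>>COC(=O)[C:8]1=[CH:6][C@H:3]2OC(=O)[C@@H:4]1[C:5](C(C)=O)=[CH:9]2`. The step drawn here, read from left to right, is a Diels-Alder reaction of a 2-pyrone with an alkyne. Two bonds form, C4-C5 and C3-C9. In the drawn product C8-C6 rises to a double bond. C4-C8 drops to a single bond, and C6-C3 drops to a single bond. C5 and C9 are joined by a double bond there.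

What might we reason from these structures alone? The forecaster expected both new bonds to form in one event across a single transition state, so the path should run in one stage. It reasoned that the ring oxygen would feed electron density toward C3, and that C4 should be the poorer donor, but this reasoning is mistaken: the oxygen's π donation enriches C6 and C4, not C3. It argued that C9 should be the more electrophilic end of the alkyne, so, on its premise that C3 was the better donor, C3 and C9 should make the best match. C3-C9 was therefore expected to change before C4-C5. The forecaster judged both partners to be electron-poor, so the orbital match should be mediocre and the barrier should suffer for it. The forecaster concluded that the transition state would be central.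

Now to the calculation. Unless something else is named, an energy here is an electronic energy at B3LYP-D3(BJ)/def2-SVP in the gas phase, and a barrier is counted from the complex of the two partners. By bond order is meant the Wiberg bond order in the IAO basis, by charge the IAO charge. We put a finger on C4-C5 and C3-C9: 1% into the stretch of the path in which the bonds change, the electronic energy at B3LYP-D3(BJ)/def2-SVP in the gas phase stands at 11.1 kcal/mol above the complex of the two partners; C4-C5 is 2.72 Å long (bond order 0.04), C3-C9 is 2.58 Å long (0.06).

Where does the transition state lie? The transition state comes at 38% of the stretch of the path in which the bonds change. The blind forecast that the transition state would be central does not hold: judged by how far the bond changes have come at the transition state, 33% on average (under 40% early, over 60% late), the transition state is early; the per cent of the stretch says where it lies on the way, which is another measure.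

How high does it stand? We get a barrier of 23.9 kcal/mol in electronic energy above the complex of the two partners at ωB97M-V/def2-TZVP//B3LYP-D3(BJ)/def2-SVP in the gas phase. Beside it we set a barrier of 22.0 kcal/mol in electronic energy above the complex of the two partners at B3LYP-D3(BJ)/def2-SVP in the gas phase. The blind forecast of 25.0 kcal/mol for the barrier in electronic energy above the complex of the two partners at B3LYP-D3(BJ)/def2-SVP in the gas phase was 3.0 kcal/mol too high.

Do C3-C9 and C4-C5 change together or one after the other? C3-C9 reaches half of its change at 45% of the stretch of the path in which the bonds change, and C4-C5 reaches half of its change at 56% of that stretch. As for their sequence, the blind forecast that C3-C9 would change before C4-C5 along the path has the numbers leaning its way: they put C3-C9 ahead, though not by enough on every measure for a firm call. The forecast that the path would run in one stage holds: the path runs in one stage.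

Once more to C4-C5 and C3-C9: 99% into the stretch of the path in which the bonds change, the electronic energy at B3LYP-D3(BJ)/def2-SVP in the gas phase stands at 19.5 kcal/mol below the complex of the two partners; C4-C5 is 1.60 Å long (bond order 0.90), C3-C9 is 1.56 Å long (0.96). The point at 99% of that stretch is not the path's end: its energy stands 13.9 kcal/mol above the minimum at the product end of the path. Next comes a reaction energy in electronic energy between the minima at the two ends of the path at B3LYP-D3(BJ)/def2-SVP in the gas phase that comes to -33.4 kcal/mol.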